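`Fc1cccc([N:3]=[N+:2]=[N-:6])c1.C/[CH:4]=[CH:7]/C=O>>C[C@H:4]1[N:3](c2cccc(F)c2)[N:2]=[N:6][C@@H:7]1C=O` Of the three nitrogen atoms of the azide group and the two alkene carbon atoms of the enal, whose charge changes most on the way to the transition state?

The azide `Fc1cccc([N:3]=[N+:2]=[N-:6])c1` has its three nitrogen atoms in a chain on a fluorophenyl ring. The enal `C/[CH:4]=[CH:7]/C=O` has a carbon-carbon double bond between a methyl group and an aldehyde group. In the product `C[C@H:4]1[N:3](c2cccc(F)c2)[N:2]=[N:6][C@@H:7]1C=O` N3-C4 forms and N6-C7 forms, which closes a ring of five atoms.

In the calculation, where the path begins, the two partners lie side by side in one complex.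

The IAO charges on the labelled atoms, at B3LYP-D3(BJ)/def2-SVP, in e, each at the reactant end of the path, at the transition state and at the product end: N3 -0.24, -0.16, -0.05; N2 0.34, 0.19, -0.02; N6 -0.15, -0.14, -0.20; C4 -0.05, -0.03, -0.03; C7 -0.23, -0.22, -0.09.

As to the nitrogen atoms of the azide group, among the labelled atoms N2 has become more negative by 0.15 e on the way to the transition state, more than any other. N2 is the middle nitrogen of the azide chain, drawn with a formal positive charge in the azide and with none in the product, where it holds a double bond to N6 in the ring. Of the whole shift in charge on the labelled atoms the larger part lies after the transition state.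

Bond by bond, the Wiberg order (IAO basis, at B3LYP-D3(BJ)/def2-SVP) at the reactant end of the path, the transition state, the product end: N3-C4 0.00, 0.36, 0.95; N6-C7 0.00, 0.32, 0.98; N3-N2 1.50, 1.39, 1.18; C4-C7 1.82, 1.44, 0.98; N6-N2 2.33, 2.11, 1.77.

N6 is the terminal nitrogen of the azide, and C7 is the alkene carbon next to the aldehyde group. N6-C7 makes up 59% of the stretching of the two forming bonds in the transition state's imaginary mode (354i cm-1): the largest share.

Reactant end of the path, transition state, product end: in that order, the sum of the Wiberg orders of the changing bonds that end at one atom: N2 (N3-N2 and N6-N2): 3.83, 3.50, 2.95, the transition state's neither the lowest nor the highest of the three by as much as 0.10.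

For this ring closure of the azide group onto the alkene carbon atoms, with the aldehyde carbonyl group s-cis to the reacting carbon-carbon double bond in the transition state, the calculation gives a barrier in electronic energy above the separated molecules at ωB97M-V/def2-TZVP//B3LYP-D3(BJ)/def2-SVP in the gas phase that comes to 18.6 kcal/mol.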